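Question: how does the five-membered ring of `Cc1c[nH]c(=O)[nH]1` contract to the three-membered ring of `[H]/N=C(\C)C1NC1=O`, in what sequence do the bonds change, and how high is the climb?

Start with the drawn structures, `C[c:6]1[cH:4][nH][c:2](=O)[nH:7]1>>[H]/[N:7]=[C:6](\C)[CH:4]1N[C:2]1=O`. C2 is the carbonyl carbon, held between two ring nitrogens that each carry a hydrogen; one of them is N7. C6 carries the methyl group and sits between N7 and C4. C4 carries one hydrogen and is joined to the other ring nitrogen, the one that has no label. In the product this unlabelled nitrogen, C4 and C2 make up a ring of three atoms, and C6 stands outside it with its methyl group and N7. Two bonds change as drawn. C2-C4 forms. N7-C2 breaks. The reacting atoms C2, C4, C6 and N7 form a ring of four atoms at the transition state.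

What would one expect from the structures alone? The forecaster reasoned that C2 could come close to C4 only once N7 had loosened its hold on it, so that the stretching of the bond to nitrogen should open the sequence and the new carbon-carbon bond should tighten afterwards. The forecaster saw no place for an intermediate and expected the electrons to reorganise continuously over a single saddle. The forecaster judged the product to be costly, with the delocalisation of the five-membered ring lost and a small amide ring gained, and it reasoned that the transition state should therefore look like the product. For the height, the forecaster thought that the loss of delocalisation, the cleavage of the amide bond, the change of C4 to a tetrahedral carbon and the closing of the small ring would all count toward the barrier.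

Now follow the path from the reactant end. On conventions, what follows is electronic energy at B3LYP-D3(BJ)/def2-SVP in the gas phase wherever nothing else is named, with each barrier counted from the minimum at the reactant end of the path, and the bond orders are of Wiberg's kind, in the IAO basis and the charges are IAO charges. The thing to look at near the start of the stretch is where C2 stands relative to its two partners: at 4% of the stretch of the path in which the bonds change the electronic energy at B3LYP-D3(BJ)/def2-SVP in the gas phase is 45.2 kcal/mol above the minimum at the reactant end of the path, with C2-C4 at 2.16 Å (bond order 0.02), N7-C2 at 1.52 Å (0.95).

Next, look for the top of the path. The calculation gives a barrier of 83.4 kcal/mol in electronic energy above the minimum at the reactant end of the path at B3LYP-D3(BJ)/def2-SVP in the gas phase. A single-point energy on the same geometries gives a barrier of 81.7 kcal/mol in electronic energy above the minimum at the reactant end of the path at ωB97M-V/def2-TZVP//B3LYP-D3(BJ)/def2-SVP in the gas phase. On the height: the blind forecast of 78.0 kcal/mol for the barrier in electronic energy above the minimum at the reactant end of the path at B3LYP-D3(BJ)/def2-SVP in the gas phase came out 5.4 kcal/mol too low.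

Where along the bond changes does this top lie? According to the calculation, the transition state lies at 58% of the stretch of the path in which the bonds change. On its position: the blind forecast that the transition state would be late does not hold: judged by how far the bond changes have come, the transition state is central.

Which of the two bonds has come further there? The calculation finds that at the transition state, N7-C2 is further along than C2-C4. The midpoints of the two changes tell where each bond does its work: N7-C2 is half changed at 33% of the stretch of the path in which the bonds change, and C2-C4 is half changed at 75% of that stretch. On the sequence: the blind forecast that N7-C2 would change before C2-C4 along the path holds: along the path N7-C2 changes before C2-C4.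

Then look at the product end of the stretch, where the three-membered ring is to be sought: at 97% of the stretch of the path in which the bonds change the electronic energy at B3LYP-D3(BJ)/def2-SVP in the gas phase is 65.6 kcal/mol above the minimum at the reactant end of the path, with C2-C4 at 1.60 Å (bond order 0.77), N7-C2 at 2.55 Å (0.05).

Finally, on the shape of the path: the blind forecast that the path would run in one stage holds: the path has a single stage.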